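`O=[C:3]([CH:7]=[N+:4]=[N-:8])[CH2:5]C(F)F`

C5-C7 has to form, while C5-C3 and C7-N4 have to break. In `O=[C:3]([CH:7]=[N+:4]=[N-:8])[CH2:5]C(F)F` the methylene carbon C5 bears the difluoromethyl group and is bonded to the carbonyl carbon C3. The neighbouring carbon C7 carries one hydrogen and the chain of N4 and N8. The step therefore moves C5 from C3 to the adjacent C7, and C7 gives up its nitrogen chain. C3-C7 rises to a double bond, so that in `O=[C:3]=[CH:7][CH2:5]C(F)F` C3 is doubly bonded to both oxygen and C7. N4-N8 is drawn as a double bond on the left and as the triple bond of `N#N` on the right. The difluoromethyl group stays on C5, and the oxygen stays on C3.

The step drawn here, read from left to right, is a Wolff rearrangement.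

How high does the saddle point of this step lie above `[N-]=[N+]=CC(=O)CC(F)F`? And which number deserves the name of the barrier, given that one and the same saddle point can be quoted in several kinds of energy? The kinds are taken here in sequence, starting from the bare electronic energy. What follows is electronic energy at ωB97M-V/def2-TZVP on geometries from B3LYP-D3(BJ)/def2-SVP in the gas phase wherever nothing else is named, with each barrier counted from the reactant at its lowest located minimum. The calculation gives the step a barrier in electronic energy above the reactant at its lowest located minimum at ωB97M-V/def2-TZVP//B3LYP-D3(BJ)/def2-SVP in the gas phase that comes to 34.1 kcal/mol.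

Zero-point energy is the vibrational energy that a molecule retains even at absolute zero. Taking it into account leads to a barrier in electronic energy with zero-point energy above the reactant at its lowest located minimum at ωB97M-V/def2-TZVP//B3LYP-D3(BJ)/def2-SVP in the gas phase that comes to 30.3 kcal/mol. Expressed as a shift at the level of the geometries, going from electronic energy to electronic energy with zero-point energy at B3LYP-D3(BJ)/def2-SVP in the gas phase lowers the barrier, counted from the reactant at its lowest located minimum, by 3.8 kcal/mol. The next kind along the sequence is enthalpy, for which the step has a barrier in enthalpy above the reactant at its lowest located minimum at ωB97M-V/def2-TZVP//B3LYP-D3(BJ)/def2-SVP in the gas phase that comes to 31.1 kcal/mol. The corresponding shift is also available: going from electronic energy to enthalpy at B3LYP-D3(BJ)/def2-SVP in the gas phase lowers the barrier, counted from the reactant at its lowest located minimum, by 3.1 kcal/mol. Free energy comes next, and the saddle point then stands at a barrier in free energy (harmonic, 1 atm) above the reactant at its lowest located minimum at ωB97M-V/def2-TZVP//B3LYP-D3(BJ)/def2-SVP in the gas phase that comes to 29.0 kcal/mol. As a shift, going from electronic energy to free energy (harmonic, 1 atm) at B3LYP-D3(BJ)/def2-SVP in the gas phase lowers the barrier, counted from the reactant at its lowest located minimum, by 5.1 kcal/mol. The treatment of the low modes is the next setting to change, and it leads to a barrier in free energy (low modes after Grimme, 1 atm) above the reactant at its lowest located minimum at ωB97M-V/def2-TZVP//B3LYP-D3(BJ)/def2-SVP in the gas phase that comes to 29.4 kcal/mol. The matching shift is plain as well: going from electronic energy to free energy (low modes after Grimme, 1 atm) at B3LYP-D3(BJ)/def2-SVP in the gas phase lowers the barrier, counted from the reactant at its lowest located minimum, by 4.8 kcal/mol. The standard state remains as the final setting. Changing it leads to a barrier in free energy (harmonic, 1 M) above the reactant at its lowest located minimum at ωB97M-V/def2-TZVP//B3LYP-D3(BJ)/def2-SVP in the gas phase that comes to 29.0 kcal/mol and to a barrier in free energy (low modes after Grimme, 1 M) above the reactant at its lowest located minimum at ωB97M-V/def2-TZVP//B3LYP-D3(BJ)/def2-SVP in the gas phase that comes to 29.4 kcal/mol.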